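`Brc1ccc([C:2]([CH:9]=[CH2:8])=[N+:5]=[N-:7])cc1`

Start at C2 in `Brc1ccc([C:2]([CH:9]=[CH2:8])=[N+:5]=[N-:7])cc1`: this carbon bears no hydrogen and carries three groups, a benzene ring with bromine at the para position, a vinyl group made up of C9 and C8, and the diazo group made up of N5 and N7. On the vinyl group, C9 bears one hydrogen and C8, the methylene end, bears two. In the diazo group, N5 is the inner nitrogen, drawn with a plus charge, and N7 is the outer nitrogen, drawn with a minus charge. Read from one end to the other, C8, C9, C2, N5 and N7 make an open chain of five atoms, with C8 and N7 at its two ends. The drawn product is `Brc1ccc([C:2]2=[CH:9][CH2:8][N:7]=[N:5]2)cc1`.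

As drawn, from left to right, this step is a 1,5-electrocyclisation of a vinyldiazo compound to a 3H-pyrazole.

The new bond is C8-N7, which joins the two ends of that chain, so a five-membered ring closes through C2, C9, C8, N7 and N5. C8-C9 drops to a single bond, and so does C2-N5. C9-C2 rises to a double bond, which places the carbon-carbon double bond of the new ring between the carbon bearing the benzene ring and its neighbour. C8 keeps its two hydrogens and now bears N7, and C9 keeps its one hydrogen. C2 keeps the benzene ring and now stands in the new ring between C9 and N5. Between N5 and N7 the drawing has a double bond on both sides of the arrow, and the plus and minus charges are gone from the product as drawn. The bromine and the benzene ring are drawn alike on both sides.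

Electronic energies in the gas phase, barriers from the reactant at its lowest located minimum; both levels on geometries from B3LYP-D3(BJ)/def2-SVP. The barrier of this step: 27.6 kcal/mol at M06-2X/def2-TZVP; 24.6 kcal/mol at ωB97M-V/def2-TZVP; the move, -3.0 kcal/mol. For that change the class's median is -3.4 kcal/mol over 54 steps computed alike; eight of ten lie between -3.8 kcal/mol and -3.0 kcal/mol; this step lies at the upper edge of that span. For a next step of this class computed alike: add the class's median to the barrier at M06-2X/def2-TZVP and allow for 0.4 kcal/mol: in eight of ten or more of these steps the sum lay that near the barrier at ωB97M-V/def2-TZVP. For this step too the sum came within the allowance: 24.2 kcal/mol, 0.4 kcal/mol from its barrier at ωB97M-V/def2-TZVP; taken as it is, the barrier at M06-2X/def2-TZVP misses that at ωB97M-V/def2-TZVP by 3.0 kcal/mol; this step is itself among the 54 steps counted.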